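Which bonds change when the two molecules below react, and what barrier does the calculation give for that step? In `COC(=O)[c:4]1[n:7][n:1][cH:5][n:6][n:9]1` the methyl ester group sits on the ring carbon C4 and a hydrogen sits on the ring carbon C5; N7 and N9 flank C4, N1 and N6 flank C5, and the six-membered ring holds two carbons and four nitrogens. In `CCO[C:8]#[CH:11]` the ethoxy group is bound through its oxygen to the alkyne carbon C8, and the terminal alkyne carbon C11 carries a hydrogen. The step as drawn is `COC(=O)[c:4]1[n:7][n:1][cH:5][n:6][n:9]1.CCO[C:8]#[CH:11]>>CCO[C:8]1=[CH:11][C@:4]2(C(=O)OC)[N:7]=[N:1][C@H:5]1[N:6]=[N:9]2`. The step drawn here, read from left to right, is a Diels-Alder reaction of an azine with an alkyne.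

C4 and C5 stand opposite each other in the ring, and the alkyne bridges them. C4-C11 forms, joining the carbon with the ester group to the alkyne carbon with the hydrogen. C5-C8 forms, joining the ring carbon with the hydrogen to the alkyne carbon with the ethoxy group. In the former ring, C4-N7, C4-N9, N1-C5 and N6-C5 each drops to a single bond, and N7-N1 and N9-N6 each rises to a double bond. The triple bond C11-C8 drops to a double bond. The product `CCO[C:8]1=[CH:11][C@:4]2(C(=O)OC)[N:7]=[N:1][C@H:5]1[N:6]=[N:9]2` is bicyclic: C4 and C5 are its bridgeheads, linked by three bridges of two atoms each, namely N7 and N1, N9 and N6, C11 and C8.

The barriers told here are electronic energies, all at B3LYP-D3(BJ)/def2-SVP; a barrier is counted from the separated molecules; a solvent model enters by single points alone, on the geometries optimised in the gas phase. For this step the calculation gives a barrier of 11.8 kcal/mol in a conductor-like polarizable continuum model of acetonitrile and of 13.5 kcal/mol in the SMD (solvation model based on density) continuum model of acetonitrile; the shift with the change of model is +1.7 kcal/mol. Among the steps counted for the class, 182 in all, this change of model moves the barrier by +1.8 kcal/mol in the median; +1.3 kcal/mol to +2.3 kcal/mol covers eight of ten steps; this step belongs to those counted and lies within that span. As for a further step of this class, add 1.8 kcal/mol to the value in the conductor-like model of acetonitrile, and the result estimates that step's barrier in the SMD model of acetonitrile; the margin that goes with the estimate is 0.5 kcal/mol, the span's greatest distance from the median; the margin tells how well the one model's barrier can stand in for the other's, nothing on either model's accuracy. Worked through for this step, 11.8 kcal/mol plus 1.8 kcal/mol equals 13.6 kcal/mol; computed in the SMD model of acetonitrile, the barrier is 13.5 kcal/mol, a distance of 0.1 kcal/mol, inside the margin; had nothing been added, 1.7 kcal/mol would lie between the two.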